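Which bonds have to be broken and made in the step `O=[S:6]1(=O)[CH2:5][CH:1]=[CH:8][CH:4]=[C:7](Br)[CH2:2]1>>O=[S:6]=O.Br[C:7](/[CH:4]=[CH:8]\[CH:1]=[CH2:5])=[CH2:2]`? As drawn, from left to right, this step is a cheletropic loss of sulfur dioxide from a 2,7-dihydrothiepine 1,1-dioxide to a hexa-1,3,5-triene whose middle double bond is cis along the chain. The bonds to break are C5-S6 and C2-S6, the two links that hold S6 in the ring. No bond joins two atoms that stand apart in the reactant. The reactant `O=[S:6]1(=O)[CH2:5][CH:1]=[CH:8][CH:4]=[C:7](Br)[CH2:2]1` is a seven-membered ring of one sulfur atom and six carbon atoms. S6 carries two oxygen atoms, each drawn with a double bond, and its ring neighbours C5 and C2 are both methylene carbons. C1 and C8 share one ring double bond, C4 and C7 share the other, and C8-C4 is the single bond between them. Bromine sits on C7, the one ring carbon with no hydrogen. Two molecules stand on the product side. Sulfur dioxide `O=[S:6]=O` is S6 with its two oxygen atoms, bonded to no carbon. The other molecule is the open chain `[CH2:5]=[CH:1]/[CH:8]=[CH:4]\[C:7](=[CH2:2])Br`, whose six carbon atoms run from C5 through C1, C8, C4 and C7 to C2. In this chain C5-C1 rises to a double bond, C8-C4 rises to a double bond, and C7-C2 rises to a double bond. C1-C8 drops to a single bond, and C4-C7 drops to a single bond. C5 and C2 are the two methylene ends of the chain. The geometries come from B3LYP-D3(BJ)/def2-SVP and stay the same at both levels; the energies are electronic, in the gas phase; by reaction energy is meant the difference between the separate, relaxed molecules of the two sides. This step's reaction energy is 13.2 kcal/mol at B3LYP-D3(BJ)/def2-SVP and 16.5 kcal/mol at B3LYP-D3(BJ)/def2-TZVP: a shift of +3.3 kcal/mol. Over 137 counted steps of this class, the shift has its median at +3.2 kcal/mol; +1.7 kcal/mol to +3.9 kcal/mol holds eight of ten; this step is among those counted and lies inside that span. As to a further step of the class, add 3.2 kcal/mol to its reaction energy at B3LYP-D3(BJ)/def2-SVP to estimate the one at B3LYP-D3(BJ)/def2-TZVP, give or take 1.5 kcal/mol, that span's farthest reach from its median; that margin is on the change of level alone. Applied to this step, the rule turns 13.2 kcal/mol into 16.4 kcal/mol (plus 3.2 kcal/mol), where B3LYP-D3(BJ)/def2-TZVP gives 16.5 kcal/mol, a gap of 0.1 kcal/mol, inside the margin; without the median shift the two values lie 3.3 kcal/mol apart.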